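Begin with the frontier orbitals of the two molecules that meet in `C/[N+:10]([CH2-:6])=[CH:2]/[C:7](C)=[O:1].CC(=O)N[CH:5]=[CH2:9]>>CC(=O)N[C@@H:5]1[CH2:6][N:10](C)[C@@H:2]([C:7](C)=[O:1])[CH2:9]1`. Partner A is `[CH2-:6]/[N+:10](C)=[CH:2]\[C:7](C)=[O:1]`, which bears O1, C2, C6, C7 and N10, and partner B is `[CH2:9]=[CH:5]NC(C)=O`, which bears C5 and C9. For all that comes, unless the sentence names something else, read every energy as enthalpy at ωB97M-V/def2-TZVP on geometries from B3LYP-D3(BJ)/def2-SVP in the gas phase and every barrier as measured from the separated molecules. Partner A has the HOMO of partner A at -5.2 eV at B3LYP-D3(BJ)/def2-SVP and the LUMO of partner A at -1.3 eV at B3LYP-D3(BJ)/def2-SVP. Partner B has the HOMO of partner B at -6.3 eV at B3LYP-D3(BJ)/def2-SVP and the LUMO of partner B at -0.2 eV at B3LYP-D3(BJ)/def2-SVP.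

Which way do electrons run between the two? The pairing of each occupied orbital with the empty orbital across settles what these energies can settle: the gap from the HOMO of partner A to the LUMO of partner B at B3LYP-D3(BJ)/def2-SVP, 5.0 eV, and the gap from the HOMO of partner B to the LUMO of partner A at B3LYP-D3(BJ)/def2-SVP, 5.0 eV, are about the same.

As drawn, from left to right, this step is a 1,3-dipolar cycloaddition of an azomethine ylide to an alkene.

What has to happen in the structures? In partner A, N10 has a positive charge and carries a methyl group. It is doubly bonded to C2 and singly bonded to C6, a methylene end with the negative charge. C2 bears a carbonyl group through C7. In partner B, C5 bears the acetamido group and C9 is a methylene end. Two bonds have to form, C2-C9 and C6-C5. The drawn product holds a five-membered ring with one nitrogen in it. The drawing shows no bond that breaks outright, and C9-C5 and C2-N10 each drop to a single bond.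

What does the saddle point look like? Its shape is endo, with the carbonyl group on C2 s-cis to the C2-N10 bond, and the optimised structure has lengths of 2.36 Å for C2-C9 and 2.24 Å for C6-C5 at the transition state. At the product end of the path, the same pairs of atoms stand at a C2-C9 distance of 1.53 Å at the product end of the path and a C6-C5 distance of 1.56 Å.

How far has each bond come there? In what follows, by bond order is meant the Wiberg bond order in the IAO basis, by charge the IAO charge, at B3LYP-D3(BJ)/def2-SVP. The two new bonds show a C2-C9 bond order of 0.31 at the transition state and a C6-C5 bond order of 0.36. C2-C9 has covered 31% of the way to its product bond order, and C6-C5 has covered 38% of the way to its product bond order. On average the two forming bonds stand at 34% of their change in bond order, and the calculation assigns a synchronicity of 0.91 at the transition state.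

What of the bonds already present? The alkene and the ylide carbon show a C9-C5 bond order of 1.50 at the transition state and a C6-N10 bond order of 1.34. The carbonyl group on C2 shows a C2-C7 bond order of 1.13 and a C7-O1 bond order of 1.71.

Where does this point lie between the two ends? The saddle point is early, and the path has a single stage.

How high is the climb to it? The calculation arrives at a barrier of 10.4 kcal/mol in enthalpy above the separated molecules at ωB97M-V/def2-TZVP//B3LYP-D3(BJ)/def2-SVP in the gas phase.

What does it cost to bend each partner into shape? The electronic distortion energy of partner A at B3LYP-D3(BJ)/def2-SVP in the gas phase, 13.3 kcal/mol, and that of partner B, 12.7 kcal/mol, are about the same. And how does that cost balance against the attraction between them? The 13.3 kcal/mol of electronic energy to distort partner A, the 12.7 kcal/mol of electronic energy to distort partner B and the electronic interaction energy of -21.7 kcal/mol between them add up to the barrier of 4.3 kcal/mol in electronic energy above the separated molecules at B3LYP-D3(BJ)/def2-SVP in the gas phase.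

Where does the step end? It closes with a -50.3 kcal/mol reaction energy in enthalpy between the separate, relaxed molecules of the two sides at ωB97M-V/def2-TZVP//B3LYP-D3(BJ)/def2-SVP in the gas phase.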